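Two bonds have to change in `C[C:6](=[S:3])[O:7][c:4]1cccc(C2OCCO2)c1>>C[C:6]([S:3][c:4]1cccc(C2OCCO2)c1)=[O:7]`: C4-S3 has to form and C4-O7 has to break. As drawn, from left to right, this step is a 1,3 shift of an aryl group from oxygen to sulfur in O-aryl thiono compounds. What else can be read from the drawing? C6 carries a methyl group and is bonded to both S3 and O7 on each side of the arrow. As drawn, O7-C6 rises to a double bond and C6-S3 drops to a single bond. The aryl group also carries a five-membered ring with two oxygen atoms. That ring stands meta to C4.

A sceptic needs several things established here. How stretched are the two bonds at the transition state, and against which lengths should they be judged? The yardsticks are C4-O7 at 1.39 Å at the reactant end of the path and C4-S3 at 1.78 Å at the product end of the path. The optimised structure then has 2.30 Å for C4-S3 and 1.88 Å for C4-O7 at the transition state.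

Lengths alone do not say how far each bond has come, so a measure of bonding is needed. For what follows, charges are IAO charges and bond orders are Wiberg bond orders in the IAO basis, at B3LYP-D3(BJ)/def2-SVP. Which of the two has come further? C4-S3 has covered 52% of the way to its product bond order at the transition state, and C4-O7 has covered 55% of the way to its product bond order. At the transition state, C4-O7 and C4-S3 are about equally far along. The computed structure has a synchronicity of 0.97 at the transition state. Where, then, does this point lie between the two ends, and is anything else met on the way? The transition state is central, and the path has a single stage.

What of the two bonds at C6, which are not made or broken as drawn? The calculation assigns a bond order of 1.50 for O7-C6 at the transition state and a bond order of 1.37 for C6-S3.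

Which atoms take up electrons and which give them up as the aryl group moves across? The oxygen side shows a charge of -0.28 e on O7 at the reactant end of the path and a charge of -0.35 e on O7 at the transition state. The sulfur side shows a charge of -0.15 e on S3 at the reactant end of the path and a charge of -0.05 e on S3 at the transition state. The ring carbon in transit shows a charge of 0.19 e on C4 at the reactant end of the path and a charge of 0.16 e on C4 at the transition state.

Only now comes the question of cost: how high is the climb? Here energies are given in electronic energy at ωB97M-V/def2-TZVP//B3LYP-D3(BJ)/def2-SVP in the gas phase and a barrier is counted from the reactant at its lowest located minimum, unless something else is named. The calculation gives a 44.4 kcal/mol barrier above the reactant at its lowest located minimum, in electronic energy at ωB97M-V/def2-TZVP//B3LYP-D3(BJ)/def2-SVP in the gas phase.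

One thing remains to be known: where does the step end? Its balance comes out as a -12.2 kcal/mol reaction energy between the reactant and the product, each at its lowest located minimum, in electronic energy at ωB97M-V/def2-TZVP//B3LYP-D3(BJ)/def2-SVP in the gas phase.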